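Let me start with what the forecaster had. It could see the drawn structures, the bonds that change, the level and the medium. It could see no energy, no length and no bond order from the calculation. I take the same structures and read them in the same order.

The step is `C[C:4](=O)[CH:9](O)/[C:3](N)=[CH:8]\C>>C[C:4](=O)[CH:8](C)/[C:3](N)=[CH:9]\O`.

I read the left side. C4 is the carbonyl carbon of an acetyl group. C4 is bonded to C9, and C9 carries a hydroxyl group. C9 is bonded to C3, which carries the amino group. C3 is doubly bonded to C8, and C8 carries a methyl group.

Now the right side. C4 is bonded to C8. C3 is doubly bonded to C9, and C9 keeps its hydroxyl group. So C4-C8 forms and C9-C4 breaks. C3-C8 drops to a single bond and C9-C3 rises to a double bond. The acetyl group moves from one end of the three-carbon chain C9, C3, C8 to the other end. That much I can commit to from the drawing alone.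

The forecaster pictured a bridged arrangement, with C4 partly bound to C9 and C8 at once. It reasoned that such a shift should be costly. The migrating carbon would have to bond to both ends at a geometry far from tetrahedral. The forecaster argued that the amino and hydroxyl groups should enrich the three-carbon unit in electrons. It expected the carbonyl group to make C4 electrophilic. It judged that this would bring the barrier below that of a bare hydrocarbon shift, but that the step would remain costly.

The forecaster expected both partial bonds to be long and of similar length. It reasoned that C9-C4 should be slightly shorter than C4-C8 because the hydroxyl group on C9 would donate into the three-carbon unit. The forecaster concluded that the two ends were of comparable stability, so the transition state should be central.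

Now to the energies. What follows is electronic energy at ωB97M-V/def2-TZVP on geometries from B3LYP-D3(BJ)/def2-SVP in the gas phase wherever nothing else is named, with each barrier counted from the minimum at the reactant end of the path. I take the two ends of the step. Between them the calculation has a reaction energy in electronic energy between the minima at the two ends of the path at ωB97M-V/def2-TZVP//B3LYP-D3(BJ)/def2-SVP in the gas phase that comes to 0.9 kcal/mol.

Next, the climb. It comes out as a barrier in electronic energy above the minimum at the reactant end of the path at ωB97M-V/def2-TZVP//B3LYP-D3(BJ)/def2-SVP in the gas phase that comes to 47.1 kcal/mol. The blind forecast of 36.0 kcal/mol for the barrier in electronic energy above the minimum at the reactant end of the path at ωB97M-V/def2-TZVP//B3LYP-D3(BJ)/def2-SVP in the gas phase came out 11.1 kcal/mol too low.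

Now the new bond. The optimised saddle point has C4-C8 measuring 1.81 Å at the transition state, set against C4-C8 measuring 1.53 Å at the product end of the path. The blind forecast of 2.25 Å for C4-C8 at the transition state came out 0.44 Å too long.

Now the bond that goes. The path opens with C9-C4 measuring 1.54 Å at the reactant end of the path, and the saddle point has C9-C4 measuring 1.78 Å at the transition state. The forecast of 2.15 Å for C9-C4 came out 0.37 Å too long. Side by side, C4-C8 at the transition state, 1.81 Å, and C9-C4, 1.78 Å, are about the same.

I turn to bond orders. Bond orders are Wiberg bond orders in the IAO basis and charges are IAO charges, at B3LYP-D3(BJ)/def2-SVP. The saddle point carries a bond order of 0.62 for C4-C8 at the transition state and a bond order of 0.64 for C9-C4. Inside the three-carbon chain it carries a bond order of 1.06 for C9-C3 and a bond order of 1.14 for C3-C8.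

How far has each bond come? C4-C8 stands at 64% of its change in bond order, while C9-C4 stands at 32% of its change in bond order. At the transition state, C9-C4 is less advanced than C4-C8. Along the path the bonds change in one stage, and along the path C9-C4 lags behind C4-C8. The two bonds show a synchronicity of 0.66 at the transition state. On average the two forming and breaking bonds stand at 48% of their change in bond order at the transition state. The blind forecast that the transition state would be central holds: the transition state is central.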